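The bonds that have to be made and broken carry the atom labels of `C/[N+:1]([O-:8])=[CH:7]/C#N.C[CH:6]=[S:9]>>C[N:1]1[O:8][C@H:6](C)[S:9][C@H:7]1C#N`. The step drawn here, read from left to right, is a 1,3-dipolar cycloaddition of a nitrone to a thiocarbonyl group. On the left stands the nitrone, whose N1 bears a methyl group, a formal positive charge and O8, the oxygen with the formal negative charge; N1 is double-bonded to C7, which carries a hydrogen and a cyano group. Its partner is a thioaldehyde, in which C6, with a hydrogen and a methyl group, is double-bonded to S9. New on the product side are C7-S9 and O8-C6. C7-N1 drops to a single bond, and S9-C6 drops to a single bond. The product is a five-membered ring of N1, O8, C6, S9 and C7 with no formal charges. The cyano group on C7 and the methyl group on C6 are substituents of that ring, and both carbons are stereocentres as drawn. Only the level of the energy changes: the geometries are those of B3LYP-D3(BJ)/def2-SVP; electronic energies in the gas phase are used throughout; reaction energies are differences between the separate, relaxed molecules of the two sides. At B3LYP/def2-SVP this step's reaction energy is -16.3 kcal/mol; at B3LYP-D3(BJ)/def2-SVP it is -23.8 kcal/mol, a shift of -7.5 kcal/mol. Among the 40 steps counted for this class, the shift has its median at -7.9 kcal/mol; -9.8 kcal/mol to -6.5 kcal/mol holds eight of ten; among those counted, this step lies inside that span. Given a further step of the class, the reaction energy at B3LYP-D3(BJ)/def2-SVP is estimated as the one at B3LYP/def2-SVP less 7.9 kcal/mol, with a margin of 1.9 kcal/mol, that span's farthest reach from its median; it is the shift's spread that the margin measures: how near either level comes to the true value is another matter. On this step: -16.3 kcal/mol less 7.9 kcal/mol gives -24.2 kcal/mol, where B3LYP-D3(BJ)/def2-SVP gives -23.8 kcal/mol, a gap of 0.4 kcal/mol, inside the margin.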